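The diene `[CH2:7]=[CH:5][C:4](=[CH2:8])Cl` carries a chlorine on C4, one of its two inner carbons, while C5 bears only hydrogen and both ends, C7 and C8, are methylene groups. The partner `[CH2:3]=[CH:6]C(=O)N(C)C` has a dimethylamide group on C6, with C3 as the free methylene end of its double bond. In the product `CN(C)C(=O)[C@H:6]1[CH2:7][CH:5]=[C:4](Cl)[CH2:8][CH2:3]1` these six carbons make up one ring. Two bonds must be made to close it: C7-C6 forms and C8-C3 forms. Within the diene, C7-C5 drops to a single bond, C4-C8 drops to a single bond, and C5-C4 rises to a double bond. In the alkene partner, C6-C3 drops to a single bond. The transition state is a ring of six reacting atoms, exo, with the diene s-cis.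

The forecaster reasoned that the chlorine should leave the diene about as reactive as the unsubstituted parent. It reasoned that the amide nitrogen would compete with the alkene for the carbonyl group, so the barrier should lie somewhat above that of an ester or ketone partner. For the reaction energy, the forecaster expected the usual release on turning two pi bonds into two sigma bonds in a six-membered ring, somewhat reduced by the expected loss of conjugation between amide and alkene.

The question of height needs a convention: unless something else is named, an energy here is an electronic energy at ωB97M-V/def2-TZVP on geometries from B3LYP-D3(BJ)/def2-SVP in the gas phase, and a barrier is counted from the separated molecules. The calculation gives a barrier of 15.4 kcal/mol in electronic energy above the separated molecules at ωB97M-V/def2-TZVP//B3LYP-D3(BJ)/def2-SVP in the gas phase. On the height of the barrier, the blind forecast of 19.0 kcal/mol for the barrier in electronic energy above the separated molecules at ωB97M-V/def2-TZVP//B3LYP-D3(BJ)/def2-SVP in the gas phase came out 3.6 kcal/mol too high. For the energy of the whole step the calculation gives a reaction energy of -49.1 kcal/mol in electronic energy between the separate, relaxed molecules of the two sides at ωB97M-V/def2-TZVP//B3LYP-D3(BJ)/def2-SVP in the gas phase. On this quantity, the blind forecast of -38.0 kcal/mol for the reaction energy in electronic energy between the separate, relaxed molecules of the two sides at ωB97M-V/def2-TZVP//B3LYP-D3(BJ)/def2-SVP in the gas phase came out 11.1 kcal/mol too high.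

The same saddle point can be quoted in other kinds of energy. Zero-point energy is the vibrational energy that a molecule keeps even in its lowest vibrational state. According to the calculation, going from electronic energy to electronic energy with zero-point energy raises the barrier, counted from the separated molecules, by 1.8 kcal/mol. For the next kind, going from electronic energy to enthalpy raises the barrier, counted from the separated molecules, by 1.1 kcal/mol. With the free energy, going from electronic energy to free energy (harmonic, 1 atm) raises the barrier, counted from the separated molecules, by 15.3 kcal/mol. With the other treatment of the low modes the calculation gives a barrier of 31.2 kcal/mol in free energy (low modes after Grimme, 1 atm) above the separated molecules at ωB97M-V/def2-TZVP//B3LYP-D3(BJ)/def2-SVP in the gas phase. A change of standard state leads to a barrier of 28.8 kcal/mol in free energy (harmonic, 1 M) above the separated molecules at ωB97M-V/def2-TZVP//B3LYP-D3(BJ)/def2-SVP in the gas phase, and with both changes the calculation gives a barrier of 29.3 kcal/mol in free energy (low modes after Grimme, 1 M) above the separated molecules at ωB97M-V/def2-TZVP//B3LYP-D3(BJ)/def2-SVP in the gas phase.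

The level of theory can also be varied while the geometry stays fixed, and on this one geometry the barrier in electronic energy above the separated molecules in the gas phase comes to 8.8 kcal/mol at B3LYP-D3(BJ)/def2-SVP, 14.3 kcal/mol at M06-2X/def2-TZVP, 6.8 kcal/mol at PBE0-D3(BJ)/def2-SVP, 12.8 kcal/mol at ωB97M-V/def2-SVP and 15.4 kcal/mol at ωB97M-V/def2-TZVP. Against the geometry's own level, going from B3LYP-D3(BJ)/def2-SVP to PBE0-D3(BJ)/def2-SVP//B3LYP-D3(BJ)/def2-SVP, in electronic energy in the gas phase, lowers the barrier by 2.0 kcal/mol. In the calculation, going from B3LYP-D3(BJ)/def2-SVP to ωB97M-V/def2-SVP//B3LYP-D3(BJ)/def2-SVP, in electronic energy in the gas phase, raises the barrier by 4.0 kcal/mol. Finally, going from B3LYP-D3(BJ)/def2-SVP to M06-2X/def2-TZVP//B3LYP-D3(BJ)/def2-SVP, in electronic energy in the gas phase, raises the barrier by 5.5 kcal/mol.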